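Let us begin with the bonds that have to be made and broken in `C[C:4]#[N+:9][N-:8][C:3](C(F)F)=[CH2:1]>>C[C:4]1=[N:9][N:8]=[C:3](C(F)F)[CH2:1]1`: C4-C1 is the one new bond, and no pair of bonded atoms comes apart altogether. The step drawn here, read from left to right, is a 1,5-electrocyclisation of an N-vinyl nitrile imine. Now walk along the chain with me, atom by atom, and keep your finger on the labels.

What does the molecule on the left hold? Start at the methyl group. It sits on C4, and C4 is joined by a triple bond to N9. N9 carries a formal positive charge and is bonded to N8, which carries a formal negative charge. N8 is bonded to C3. Besides N8, C3 has two partners: a difluoromethyl group, and C1, a methylene end, joined to C3 by a double bond. So the reacting atoms run C4, N9, N8, C3, C1, five in an open chain, and the two ends of that chain are C4 and C1.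

And the molecule on the right? It holds the same five atoms, closed up. The drawn product is a five-membered ring with two carbon-nitrogen double bonds in it and no formal charges on any atom.

Which changes do you have to write down to get there? C4-C1 forms, and that closes the ring. C4-N9 drops to a double bond. N8-C3 rises to a double bond. C3-C1 drops to a single bond. N8-N9 is drawn as a single bond on both sides. Where do the two formal charges go? Count them on the right: the plus on N9 and the minus on N8 are both gone.

What does this particular step carry at its reacting atoms? C4, one end of the new bond, bears the methyl group, on the left and on the right alike. C1, the other end, bears two hydrogens and no other group. C3, next to C1, bears the difluoromethyl group, and the two fluorines sit on the carbon of that group, one atom away from the chain. N8 and N9, in the middle of the chain, bear no group at all.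

How far a bond has come means the share that it has made of its change in Wiberg bond order between the path's two ends; energies are electronic, at B3LYP-D3(BJ)/def2-SVP, in the gas phase, counted from the minimum at the reactant end of the path. 18.6 kcal/mol is the barrier, -38.6 kcal/mol the reaction energy. The saddle point in numbers: C4-C1 2.42 Å (bond order 0.34). 27%: so far the forming bond has come at the saddle point; over 104 steps of the class, computed alike, the median is 26%, and the middle eight tenths run from 25% to 28%: this step lies at the upper edge of that span, within a point of its end. These steps split at their median reaction energy, -39.9 kcal/mol: the more downhill half has its saddle points at a median of 26%, the other half at 27%: within a point of each other: in this class the two halves do not part; this step is of the less downhill half. Three classes, computed alike and ordered by their median reaction energies, each with that median and, behind it, the median of how far the bonds have come at its saddle points: this step's own class, 104 steps: -39.9 kcal/mol, 26%; 195 steps of the kind a rearrangement of an isocyanide to a nitrile: -19.3 kcal/mol, 61%; 83 steps of the kind a loss of dihydrogen from a cyclohexa-1,4-diene to an arene: -2.6 kcal/mol, 48%. A next step of this step's class has 2 points to allow for around the class's median: eight of ten or more of its steps keep within that. With the geometries unchanged, a better level, ωB97M-V/def2-TZVP, gives this step a reaction energy of -49.6 kcal/mol. At ωB97M-V/def2-TZVP the median reaction energy for this step's class would be about -51 kcal/mol in place of -39.9 kcal/mol.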